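Start with the groups that sit on the ring in this reaction, and read it from left to right: `c1ccc([C@H:9]2[C:7](c3ncco3)=[CH:4][CH2:3][N:8]=[N:1]2)cc1>>c1ccc(/[CH:9]=[C:7](\c2ncco2)[CH:4]=[CH2:3])cc1.[N:1]#[N:8]`. The step drawn here, read from left to right, is a retro-Diels-Alder loss of dinitrogen from a 3,6-dihydropyridazine to a diene.

What do you see on the six-membered ring of the reactant? Two nitrogen atoms, N1 and N8, joined by a double bond, each of them bonded to one ring carbon. N1 is bonded to C9, which carries a phenyl group and one hydrogen and is the one stereocentre of the molecule. N8 is bonded to C3, a methylene carbon with two hydrogens and no substituent. Between C9 and C3 lie C7 and C4, joined by the ring's carbon-carbon double bond. C7 is the neighbour of C9 and carries an oxazole ring, attached through the oxazole carbon that stands between its oxygen and its nitrogen. C4 carries one hydrogen.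

Which bonds change? Two bonds break, C9-N1 and C3-N8, and with them both links between the nitrogen atoms and the carbon chain are lost. N8-N1 rises to a triple bond, and the two nitrogen atoms leave as dinitrogen.

And what is left of the carbon atoms? An open-chain diene: C7-C4 drops to a single bond, while C9-C7 and C4-C3 each rise to a double bond. C9 now bears its phenyl group and hydrogen on a double bond and is a stereocentre no more, and C3 is a methylene end.

Counted from the reactant at its lowest located minimum: electronic energies, gas phase, geometries from B3LYP-D3(BJ)/def2-SVP throughout. From B3LYP/def2-SVP to B3LYP-D3(BJ)/def2-SVP this step's barrier goes from 9.9 kcal/mol to 10.5 kcal/mol: by +0.6 kcal/mol. The class's own record, 326 steps computed alike: a median move of -0.2 kcal/mol, eight of ten from -0.8 kcal/mol to +0.4 kcal/mol: this step lies over the upper end of that span. A small median move, -0.2 kcal/mol: on a next step of this class computed alike allow for 0.6 kcal/mol around the barrier at B3LYP/def2-SVP with the median added: so near the sum came to the barrier at B3LYP-D3(BJ)/def2-SVP in eight of ten or more of these steps. On this step itself 9.9 kcal/mol with the median added gives 9.7 kcal/mol, 0.8 kcal/mol from the 10.5 kcal/mol at B3LYP-D3(BJ)/def2-SVP: outside that allowance.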